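`C[C:2]1(C)[S:5][CH:8]=[CH:9][CH:1]=[C:6]1c1ccc(Cl)cc1`

Two methyl groups sit on C2. A para-chlorophenyl group sits on C6, right next to it. S5 stands in the ring between C2 and C8. C8 carries one hydrogen, and C9 and C1 link it to C6. Here is the drawing: `C[C:2]1(C)[S:5][CH:8]=[CH:9][CH:1]=[C:6]1c1ccc(Cl)cc1>>C[C:2](C)=[C:6](c1ccc(Cl)cc1)/[CH:1]=[CH:9]\[CH:8]=[S:5]`. The ring as drawn has six atoms, one of them sulfur.

As drawn, from left to right, this step is a six-electron ring opening of a 2H-thiopyran, in which the bond from sulfur to the saturated ring carbon breaks, to an open-chain thiocarbonyl compound with a cis middle double bond.

I read the changes off the drawing. S5-C2 breaks. S5-C8, C2-C6 and C1-C9 each rise to a double bond. C6-C1 and C9-C8 each drop to a single bond. On the right side C2 still carries both methyl groups, and C6 still carries the aryl ring.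

What would one expect from these structures alone? The forecaster reasoned that a single breaking bond would leave no reason for a hidden second stage. It expected one concerted pericyclic event through one transition state, with no intermediate. The forecaster argued that a carbon-sulfur double bond would be a poor pi bond. It expected the open chain to lie clearly above the ring. The forecaster concluded that the step would be endothermic and that the transition state should resemble the product. It pictured S5-C2 largely broken there, so the transition state would be late. The forecaster expected the para-chlorophenyl group to lower the barrier somewhat. The forecaster reasoned that oxygen analogues would open with moderate barriers. It thought the weak thiocarbonyl would make the sulfur case harder. From that comparison it guessed a number for the barrier.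

Now I walk the path. Unless the sentence names something else, read every energy as electronic energy at B3LYP-D3(BJ)/def2-SVP in the gas phase and every barrier as measured from the minimum at the reactant end of the path. By bond order is meant the Wiberg bond order in the IAO basis, by charge the IAO charge. The bond to watch is S5-C2. The point at 1% of the stretch of the path in which the bonds change has an electronic energy at B3LYP-D3(BJ)/def2-SVP in the gas phase of 7.1 kcal/mol above the minimum at the reactant end of the path, with 1.97 Å for S5-C2 (bond order 0.89).

Where on the stretch does S5-C2 make its change? S5-C2 has made half of its change by 47% of the stretch of the path in which the bonds change.

Where does the transition state lie? 63% of that stretch lies before the transition state. On the position of that saddle point, the blind forecast that the transition state would be late holds: at the transition state the breaking bond stands at 73% of its change in bond order; under 40% counts as early and over 60% as late, so it is late; the per cent of the stretch measures something else, the place on the way.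

How high is the climb to it? The calculation gives a barrier of 30.7 kcal/mol in electronic energy above the minimum at the reactant end of the path at ωB97M-V/def2-TZVP//B3LYP-D3(BJ)/def2-SVP in the gas phase. Beside that stands a barrier of 22.6 kcal/mol in electronic energy above the minimum at the reactant end of the path at B3LYP-D3(BJ)/def2-SVP in the gas phase. The blind forecast of 31.0 kcal/mol for the barrier in electronic energy above the minimum at the reactant end of the path at B3LYP-D3(BJ)/def2-SVP in the gas phase came out 8.4 kcal/mol too high.

As for the shape of the path, the blind forecast that the path would run in one stage holds: the path runs in one stage.

I go on along S5-C2. The point at 98% of the stretch of the path in which the bonds change has an electronic energy at B3LYP-D3(BJ)/def2-SVP in the gas phase of 20.9 kcal/mol above the minimum at the reactant end of the path, with 2.99 Å for S5-C2 (bond order 0.08). The path goes on beyond the point at 98% of that stretch: the energy there is still 2.3 kcal/mol above the minimum at the product end of the path. I end with a reaction energy that comes to 18.6 kcal/mol in electronic energy between the minima at the two ends of the path at B3LYP-D3(BJ)/def2-SVP in the gas phase.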